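`C=[CH:7][C:8](=O)[NH:3]C(C)N`

A ring of four atoms at the saddle point, C7, C8, N3 and H3, holds every bond change of this reaction: `C=[CH:7][C:8](=O)[NH:3]C(C)N>>CC(N)[N:3]=[C:8]=O.C=[CH2:7]`. A class here gathers steps in which the same bonds change; in this step a carbon-hydrogen bond forms, a carbon-carbon bond breaks, a hydrogen-nitrogen bond breaks and a carbon-nitrogen single bond becomes a double bond; its fellow members are steps that start from one molecule, from two public data sets, recomputed here. Of a structure only the changing bonds, and which of them have an atom in common, decide on membership; 9 non-hydrogen atoms is the largest member's size. The reactant `C=[CH:7][C:8](=O)[NH:3]C(C)N` is one open-chain molecule, a secondary amide of acrylic acid. C8 is the carbonyl carbon: it bears the carbonyl oxygen and has single bonds to N3 and to C7. C7 is the inner carbon of the vinyl group, with one hydrogen of its own and a double bond to a terminal methylene carbon. N3 bears H3 and is also joined to a saturated carbon that carries a methyl group, a primary amino group and one hydrogen. The C7-H3 bond forms between the vinyl carbon and the amide hydrogen. The N3-H3 bond breaks. The C8-C7 bond breaks, which gives two molecules. The N3-C8 bond rises to a double bond. One product, `C=[CH2:7]`, is ethene, in which C7 now bears the former H3 where it bore C8. The other, `CC(N)[N:3]=[C:8]=O`, is an isocyanate: N3 now bears no hydrogen, and C8 has two double bonds, one to N3 and one to oxygen. In this class one molecule passes through the saddle point; level, geometries and harmonic frequencies: B3LYP-D3(BJ)/def2-SVP, gas phase; both barriers count from the minimum at the reactant end of the path. To the electronic barrier is added the change in zero-point energy, the energy that a molecule's vibrations keep even at absolute zero. In electronic energy the barrier is 76.7 kcal/mol, with zero-point energy 71.7 kcal/mol: this step's correction comes to -5.0 kcal/mol. Over 163 counted steps of the class: a median correction of -5.1 kcal/mol, -6.6 kcal/mol to -3.5 kcal/mol for four in five; this step's correction lies inside that range. Taking 5.1 kcal/mol off the electronic barrier of each of these steps gave the one with zero-point energy to within 1.6 kcal/mol in at least four cases in five: the margin to keep. Tried on this step: 76.7 kcal/mol with 5.1 kcal/mol taken off comes to 71.6 kcal/mol; the calculation gives 71.7 kcal/mol: 0.1 kcal/mol off, inside the margin.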